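`CO[C:6]([CH:2]=[CH2:7])=[CH2:9].C[N:3]=[O:1]`

Bonds to be made and broken, by atom label, starting from C9, N3, C7 and O1: which are they in `CO[C:6]([CH:2]=[CH2:7])=[CH2:9].C[N:3]=[O:1]>>CO[C:6]1=[CH:2][CH2:7][O:1][N:3](C)[CH2:9]1`?

The step drawn here, read from left to right, is a hetero-Diels-Alder reaction of a diene with a heterodienophile.

Two new bonds are drawn, C9-N3 and C7-O1, and no bond breaks outright. Within the diene, C9-C6 drops to a single bond, C2-C7 drops to a single bond, and C6-C2 rises to a double bond. In the other partner, N3-O1 drops to a single bond.

Which molecule brings which atoms? The diene is a methoxy-substituted butadiene, `[CH2:7]=[CH:2][C:6](=[CH2:9])OC`, a chain of four carbons in the order C9, C6, C2, C7, drawn with double bonds at C9-C6 and C2-C7. The heterodienophile is nitrosomethane, `C[N:3]=[O:1]`, which brings the nitrogen N3 and the oxygen O1, drawn doubly bonded to each other.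

What sits at the reacting atoms? C9 and C7 are both methylene ends of the diene, with no substituent. C6 carries the methoxy group and C2 carries one hydrogen. N3 carries the methyl group, and O1 carries nothing further.

Which end of the diene meets which heteroatom? C9, the methylene end beside the methoxy-bearing C6, bonds to N3. C7, the methylene end beside C2, bonds to O1.

What is new in the product? The product `CO[C:6]1=[CH:2][CH2:7][O:1][N:3](C)[CH2:9]1` has a six-membered ring with O1 and N3 as neighbours in it. Its one ring double bond, C6-C2, has the methoxy group on C6, and N3 is now an amine nitrogen with its methyl group.

Gas phase, electronic energies, barriers from the separated molecules; the geometries come from B3LYP-D3(BJ)/def2-SVP. This step's numbers are for its exo transition state, which lies above the endo one.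

+0.2 kcal/mol: by so much this step's barrier moves from M06-2X/def2-TZVP, 23.4 kcal/mol, to ωB97M-V/def2-TZVP, 23.6 kcal/mol. Of its class 638 steps are computed alike: for them that move has a median of -0.2 kcal/mol, and eight of ten lie between -1.2 kcal/mol and +0.8 kcal/mol: this step lies inside that span. The class's median move, -0.2 kcal/mol, is small: what counts on a next step of this class computed alike is the allowance: the barrier at M06-2X/def2-TZVP with the median added came within 1.0 kcal/mol of the barrier at ωB97M-V/def2-TZVP in eight of ten or more of these steps. For this step too the sum came within the allowance: 23.2 kcal/mol, 0.4 kcal/mol from its barrier at ωB97M-V/def2-TZVP.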